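`C=C[C:9]#[N+:4][O-:7].CC[C:8]#[C:3]C`

Bonds to make: C9-C3 and O7-C8, in `C=C[C:9]#[N+:4][O-:7].CC[C:8]#[C:3]C>>C=C[c:9]1[n:4][o:7][c:8](CC)[c:3]1C`. Bonds to break outright: none. The step drawn here, read from left to right, is a 1,3-dipolar cycloaddition of a nitrile oxide to an alkyne.

Left side, two molecules. `C=C[C:9]#[N+:4][O-:7]` is the nitrile oxide, a chain of C9, N4 and O7, with a triple bond between C9 and N4, a formal plus on N4 and a formal minus on O7. C9 carries a vinyl group as its one substituent, and O7 is the open end of the chain. `C[C:3]#[C:8]CC` is the alkyne, an internal one: C3 and C8 share the triple bond, C3 carries a methyl group, C8 carries an ethyl group, and neither has a hydrogen.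

Right side, one molecule: `C=C[c:9]1[n:4][o:7][c:8](CC)[c:3]1C`, an isoxazole with no formal charges. C9-C3 is the new bond from the nitrile oxide carbon to the methyl-bearing alkyne carbon, and O7-C8 is the new bond from the oxygen to the ethyl-bearing one. The ring reads C9, N4, O7, C8, C3, which makes five atoms, with nitrogen and oxygen as neighbours. C9-N4 and C3-C8 are triple on the left; on the right, both are ring bonds and neither is triple.

The comparison is of electronic energies in the gas phase; a reaction energy is the difference between the separate, relaxed molecules of the two sides; the geometries come from B3LYP-D3(BJ)/def2-SVP and stay the same at both levels. At B3LYP-D3(BJ)/def2-SVP this step's reaction energy is -78.9 kcal/mol; at ωB97M-V/def2-TZVP it is -83.1 kcal/mol; that is a shift of -4.2 kcal/mol. Among the 231 steps counted for this class, the median shift is -3.5 kcal/mol, with eight of ten between -4.5 kcal/mol and -2.6 kcal/mol; among those counted, this step lies inside that span. For a further step in this class, the reaction energy at ωB97M-V/def2-TZVP is estimated as the one at B3LYP-D3(BJ)/def2-SVP less 3.5 kcal/mol; 1.0 kcal/mol is the margin (how far that span reaches from its median); that margin is on the change of level alone. On this step: -78.9 kcal/mol less 3.5 kcal/mol gives -82.4 kcal/mol; the calculation at ωB97M-V/def2-TZVP has -83.1 kcal/mol, 0.7 kcal/mol away, inside the margin.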